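`CC(=O)[N-:2][N+:5](C)=[CH2:1].c1cc([C:7]#[CH:4])co1`

Two bonds have to be made, C1-C4 and N2-C7, in the reaction `CC(=O)[N-:2][N+:5](C)=[CH2:1].c1cc([C:7]#[CH:4])co1>>CC(=O)[N:2]1[N:5](C)[CH2:1][CH:4]=[C:7]1c1ccoc1`.

The step drawn here, read from left to right, is a 1,3-dipolar cycloaddition of an azomethine imine to an alkyne.

What is the first molecule? The azomethine imine `[CH2:1]=[N+:5](C)[N-:2]C(C)=O` is an open chain of three atoms, C1, N5 and N2. C1 is a methylene carbon, joined to N5 by a double bond. N5 bears a methyl group and the formal positive charge. N2 bears an acetyl group and the formal negative charge.

What is the second molecule? The alkyne `[CH:4]#[C:7]c1ccoc1` holds the triple bond C4-C7. C4 bears one hydrogen. C7 bears a furan ring, attached through a carbon that is not adjacent to the ring oxygen.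

Which end meets which? C1 meets C4, and N2 meets C7.

What happens to the bonds already there? C1-N5 drops to a single bond, and C4-C7, drawn triple in the alkyne, is drawn double in the product.

What is new in the product? `CC(=O)[N:2]1[C:7](c2ccoc2)=[CH:4][CH2:1][N:5]1C` has a five-membered ring of N2, N5, C1, C4 and C7, with neither nitrogen charged: C1 is a methylene carbon, C4 bears one hydrogen, C7 the furan ring, N2 the acetyl group and N5 the methyl group.

B3LYP-D3(BJ)/def2-SVP, gas phase, for energies, geometries and harmonic frequencies alike; in this class two molecules meet at the saddle point, and both barriers count from the separated molecules.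

Vibrations keep half a quantum each even at absolute zero: the zero-point energy; its change on the way to the saddle point goes into the barrier.

In electronic energy the barrier is 6.8 kcal/mol, with zero-point energy 7.4 kcal/mol: this step's correction comes to +0.6 kcal/mol.

+1.0 kcal/mol is the median correction over 392 of the class's steps, and +0.7 kcal/mol to +1.4 kcal/mol holds four in five of them; the step told here lies under that range.

With only the electronic barrier of a further step in hand: add 1.0 kcal/mol, keep 0.4 kcal/mol as margin; at least four of five counted steps lay inside.

This step's own sum, 7.8 kcal/mol, misses the computed 7.4 kcal/mol by 0.4 kcal/mol: inside the margin; the margin is the longer of that range's two sides from the median, so a step beyond the end nearer the median can still lie inside it.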